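`C[S@@:4]([CH2:5][C:7](Cl)=[CH2:2])=[N:6]C(=O)c1cccc(C#N)c1`

Sulfur S4 carries a methyl group, the methylene carbon C5 and a double bond to N6. N6 bears an acyl group, a benzoyl unit with a cyano group at the meta position of its ring. C5 is attached to C7, which bears a chlorine and a double bond to the terminal methylene carbon C2. Drawn in full, the step is `C[S@@:4]([CH2:5][C:7](Cl)=[CH2:2])=[N:6]C(=O)c1cccc(C#N)c1>>C[S:4][N:6](C(=O)c1cccc(C#N)c1)[CH2:2][C:7](Cl)=[CH2:5]`. The step drawn here, read from left to right, is a [2,3] rearrangement of an allyl sulfilimine to an N-allyl sulfenamide. C2-N6 is the new bond and C5-S4 breaks, while C7-C5 rises to a double bond and C2-C7 drops to a single bond. The methyl group stays on S4, which is joined to N6 by a single bond in the product.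

The forecaster reasoned that the acyl group would draw the nitrogen lone pair into the carbonyl. N6 should then be a weaker nucleophile, and the barrier should sit somewhat above that of the parent system. The forecaster expected the chlorine on C7 to have a modest net effect on the barrier. It reasoned that the acyl group would stabilize the product by conjugation. Exchanging the polarized sulfur-nitrogen unit and a sulfur-carbon single bond for a neutral sulfur-nitrogen single bond and a strong carbon-nitrogen single bond should release energy, and the step should be clearly exothermic.

For the energies that now come, the level is ωB97M-V/def2-TZVP//B3LYP-D3(BJ)/def2-SVP in the gas phase, the energies are given in electronic energy and a barrier is counted from the reactant at its lowest located minimum, unless something else is named. The calculation finds a 26.0 kcal/mol barrier in electronic energy above the reactant at its lowest located minimum at ωB97M-V/def2-TZVP//B3LYP-D3(BJ)/def2-SVP in the gas phase. The blind forecast of 22.0 kcal/mol for the barrier in electronic energy above the reactant at its lowest located minimum at ωB97M-V/def2-TZVP//B3LYP-D3(BJ)/def2-SVP in the gas phase lies 4.0 kcal/mol under the calculated value. Zero-point energy then enters, and the count stands at a 24.9 kcal/mol barrier in electronic energy with zero-point energy above the reactant at its lowest located minimum at ωB97M-V/def2-TZVP//B3LYP-D3(BJ)/def2-SVP in the gas phase. The enthalpy of activation is the heat content of the saddle point minus that of the reactant. Enthalpy brings a 24.8 kcal/mol barrier in enthalpy above the reactant at its lowest located minimum at ωB97M-V/def2-TZVP//B3LYP-D3(BJ)/def2-SVP in the gas phase. Free energy comes next, with a 25.4 kcal/mol barrier in free energy (harmonic, 1 atm) above the reactant at its lowest located minimum at ωB97M-V/def2-TZVP//B3LYP-D3(BJ)/def2-SVP in the gas phase. With the low modes after Grimme the value is a 25.2 kcal/mol barrier in free energy (low modes after Grimme, 1 atm) above the reactant at its lowest located minimum at ωB97M-V/def2-TZVP//B3LYP-D3(BJ)/def2-SVP in the gas phase. The other standard state comes with a 25.4 kcal/mol barrier in free energy (harmonic, 1 M) above the reactant at its lowest located minimum at ωB97M-V/def2-TZVP//B3LYP-D3(BJ)/def2-SVP in the gas phase for the harmonic modes and a 25.2 kcal/mol barrier in free energy (low modes after Grimme, 1 M) above the reactant at its lowest located minimum at ωB97M-V/def2-TZVP//B3LYP-D3(BJ)/def2-SVP in the gas phase for the low-mode treatment.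

The minimum at the reactant end of the path is a starting point of its own. Counted from there, the step has a 23.3 kcal/mol barrier in electronic energy above the minimum at the reactant end of the path at ωB97M-V/def2-TZVP//B3LYP-D3(BJ)/def2-SVP in the gas phase.

The step has a reaction energy that comes to -15.3 kcal/mol in electronic energy between the reactant and the product, each at its lowest located minimum at ωB97M-V/def2-TZVP//B3LYP-D3(BJ)/def2-SVP in the gas phase. The blind forecast of -24.0 kcal/mol for the reaction energy in electronic energy between the reactant and the product, each at its lowest located minimum at ωB97M-V/def2-TZVP//B3LYP-D3(BJ)/def2-SVP in the gas phase lies 8.7 kcal/mol under the calculated value. The path has a reaction energy that comes to -14.9 kcal/mol in electronic energy between the minima at the two ends of the path at ωB97M-V/def2-TZVP//B3LYP-D3(BJ)/def2-SVP in the gas phase. The path also has a reaction energy that comes to -23.1 kcal/mol in electronic energy between the minima at the two ends of the path at B3LYP-D3(BJ)/def2-SVP in the gas phase.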